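`N#Cc1cc[c:9]([C:5](=[O:7])[N-:1][Cl:6])cc1`

The carbonyl carbon C5 carries three groups as drawn: the oxygen O7, the ring carbon C9 and the nitrogen N1. N1 bears the formal negative charge and the chlorine Cl6, and a cyano group stands on the ring opposite C9. The step as drawn runs `N#Cc1cc[c:9]([C:5](=[O:7])[N-:1][Cl:6])cc1>>N#Cc1cc[c:9]([N:1]=[C:5]=[O:7])cc1.[Cl-:6]`. The step drawn here, read from left to right, is a Hofmann rearrangement of an N-haloamide anion to an isocyanate and a halide ion. Reading the two sides against each other, the new bond C9-N1 forms, C9-C5 breaks and N1-Cl6 breaks, so the ring moves from carbon to nitrogen and the chlorine leaves as chloride. C5-N1 rises to a double bond.

How hard should this be? The forecaster reasoned that the lone pair on nitrogen would push out chloride while the ring would slide across to N1. It reasoned that the barrier would depend on how willing the ring would be to migrate and how easily chloride would leave. The forecaster argued that a cyano group on the migrating ring should slow the migration and raise the barrier. It expected the same group to stabilise the starting anion, and it reasoned that this should also work against the step. The forecaster thought that ready loss of chloride would keep the barrier in check. The reaction energy was a separate question. The forecaster mistook the starting anion for a localised one, though its charge is shared between N1 and O7, and reasoned that turning it into a neutral isocyanate and a free chloride should release energy. It expected the strong new cumulated bonds and the well-stabilised small ion to favour the products.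

For the energies that follow, the level is ωB97M-V/def2-TZVP//B3LYP-D3(BJ)/ma-def2-SVP (with p functions on hydrogen) in a conductor-like polarizable continuum model of water and the energies are given in electronic energy, unless something else is named; a barrier is counted from the reactant at its lowest located minimum; the geometries were optimised in that medium too. The calculation arrives at a barrier in electronic energy above the reactant at its lowest located minimum at ωB97M-V/def2-TZVP//B3LYP-D3(BJ)/ma-def2-SVP (with p functions on hydrogen) in a conductor-like polarizable continuum model of water that comes to 24.1 kcal/mol. The blind forecast of 24.0 kcal/mol for the barrier in electronic energy above the reactant at its lowest located minimum at ωB97M-V/def2-TZVP//B3LYP-D3(BJ)/ma-def2-SVP (with p functions on hydrogen) in a conductor-like polarizable continuum model of water was 0.1 kcal/mol too low, which counts as a hit. A count that begins on the path itself leads to a barrier in electronic energy above the minimum at the reactant end of the path at ωB97M-V/def2-TZVP//B3LYP-D3(BJ)/ma-def2-SVP (with p functions on hydrogen) in a conductor-like polarizable continuum model of water that comes to 24.1 kcal/mol.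

Turning to the level of theory, the barrier in electronic energy above the reactant at its lowest located minimum in a conductor-like polarizable continuum model of water, always with the saddle point and the minima on both sides as optimised at B3LYP-D3(BJ)/ma-def2-SVP (with p functions on hydrogen), comes to 16.7 kcal/mol at B3LYP-D3(BJ)/ma-def2-SVP (with p functions on hydrogen), 18.6 kcal/mol at B3LYP-D3(BJ)/def2-TZVP, 24.7 kcal/mol at M06-2X/def2-TZVP, 22.8 kcal/mol at ωB97X-D/def2-TZVP and 24.1 kcal/mol at ωB97M-V/def2-TZVP. As for the medium, going from the gas phase to a conductor-like polarizable continuum model of water at B3LYP-D3(BJ)/ma-def2-SVP (with p functions on hydrogen), both on the geometries optimised in a conductor-like polarizable continuum model of water, in electronic energy, lowers the barrier, counted from the reactant at its lowest located minimum, by 8.1 kcal/mol. Another continuum enters the same comparison, where going from the gas phase to a conductor-like polarizable continuum model of acetonitrile at B3LYP-D3(BJ)/ma-def2-SVP (with p functions on hydrogen), both on the geometries optimised in a conductor-like polarizable continuum model of water, in electronic energy, lowers the barrier, counted from the reactant at its lowest located minimum, by 7.9 kcal/mol. In a third comparison, going from the gas phase to a conductor-like polarizable continuum model of dichloromethane at B3LYP-D3(BJ)/ma-def2-SVP (with p functions on hydrogen), both on the geometries optimised in a conductor-like polarizable continuum model of water, in electronic energy, lowers the barrier, counted from the reactant at its lowest located minimum, by 6.9 kcal/mol.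

The step closes with a reaction energy in electronic energy between the minima at the two ends of the path at ωB97M-V/def2-TZVP//B3LYP-D3(BJ)/ma-def2-SVP (with p functions on hydrogen) in a conductor-like polarizable continuum model of water that comes to -37.2 kcal/mol. Beside it stands a reaction energy in electronic energy between the minima at the two ends of the path at B3LYP-D3(BJ)/ma-def2-SVP (with p functions on hydrogen) in a conductor-like polarizable continuum model of water that comes to -45.6 kcal/mol. The products also yield a reaction energy in electronic energy between the separate, relaxed molecules of the two sides at ωB97M-V/def2-TZVP//B3LYP-D3(BJ)/ma-def2-SVP (with p functions on hydrogen) in a conductor-like polarizable continuum model of water that comes to -34.4 kcal/mol. The blind forecast of -30.0 kcal/mol for the reaction energy in electronic energy between the separate, relaxed molecules of the two sides at ωB97M-V/def2-TZVP//B3LYP-D3(BJ)/ma-def2-SVP (with p functions on hydrogen) in a conductor-like polarizable continuum model of water was 4.4 kcal/mol too high.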